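What could the forecaster see, and what could it not? It saw the structures and the bonds that change, and it saw no number of the calculation. The reaction as drawn is `OC(=O)c1[cH:5][cH:3][c:1](cn1)NCc1ccc(C(C)(C)C)cc1.[CH3:9]>>[C:1]1(NCc2ccc(C(C)(C)C)cc2)[C@H:3]([CH:5]C(=NC=1)C(O)=O)[CH3:9]`. As drawn, the step is an attack of a small carbon radical at a carbon of a six-membered aromatic ring. The new bond is C3-C9, between the ring carbon C3 and the methyl carbon C9. In the substrate, C3 carries a hydrogen and sits between C5 and C1, and C1 bears the benzylamino nitrogen. Two things have to be known here: how high the barrier is, and how long C3-C9 is at the saddle point.

What could be argued from the drawing alone? The forecaster pictured the new bond leaving a radical with spin shared among C5, the ring nitrogen and C1. The forecaster reasoned that a slightly nucleophilic methyl radical should add somewhat more readily to this acid-bearing pyridine ring than to benzene. It expected the donating amino group to offset much of that gain. The forecaster reasoned that bringing two separate species together should add a free-energy cost from lost translational and rotational entropy. The addition should release energy only moderately, so the transition state should be early and the forming bond should remain long.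

Those are arguments, and each needs a number to test it. Barriers start from the separate molecules, as gas-phase free energy (low modes treated after Grimme, at 298 K and 1 atm). The origin of both energies and geometries is a neural network potential, OrbMol v2.

What do the two ring bonds at the attacked carbon look like? The computed geometry has a C1-C3 length of 1.39 Å at the start of the path, alongside C3-C5 measuring 1.38 Å at the reactant end. Then comes C1-C3 measuring 1.42 Å at the saddle point, alongside C3-C5 measuring 1.41 Å in the transition structure. Then come C1-C3 measuring 1.50 Å at the end of the path, alongside C3-C5 measuring 1.49 Å at the end of the path.

And how long is the new bond at the saddle point? The computation finds C3-C9 of length 2.20 Å at the saddle. The forecast of 2.27 Å for C3-C9 came out 0.07 Å too long. The same bond then appears as C3-C9 measuring 1.55 Å at the path's product end.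

Does the step release energy at all? Its balance is a reaction energy that comes to -4.8 kcal/mol between the separated, relaxed molecules of the two sides.

That leaves the height of the climb, the question the whole argument was built for. This step has an 18.3 kcal/mol barrier. The blind guess of 16.5 kcal/mol for the barrier turned out 1.8 kcal/mol too low. The barrier rests on a single initial conformer. The potential imitates ωB97M-V/def2-TZVPD. To match DFT on steps of this kind, the energy of the separated reactants was raised by four tenths of a kcal/mol.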